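Which bonds change in the step `C[CH:6]=[N+:9]=[N-:4].c1cncc(C[C:2]#[CH:5])c1>>C[C@@H:6]1[N:9]=[N:4][CH:5]=[C:2]1Cc1cccnc1`, and what margin belongs on the barrier of a further step of its class? As drawn, from left to right, this step is a 1,3-dipolar cycloaddition of a diazo compound to an alkyne. The diazo carbon C6 carries a methyl group and one hydrogen, and it is double-bonded to N9, the central nitrogen, which bears the formal plus charge. N4, at the end of the diazo group, bears the formal minus charge. The alkyne has a terminal carbon, C5, with one hydrogen, triple-bonded to C2. C2 carries a methylene group that links the alkyne to a pyridine ring, with one ring carbon standing between the point of attachment and the ring nitrogen. Two bonds form: C6-C2, between the diazo carbon and the inner alkyne carbon, and N4-C5, between the end nitrogen and the terminal alkyne carbon. C6-N9 drops to a single bond, and C2-C5 drops to a double bond. The product holds a ring of five atoms, none with a formal charge. In that ring C6 is a stereocentre as drawn, with methyl, hydrogen, N9 and C2 as its four partners. A barrier is counted from the separated molecules; the structures are the gas-phase ones throughout, and a solvent model is laid on them in single-point calculations; one level serves throughout, B3LYP-D3(BJ)/def2-SVP, and the energies are electronic. This step has a barrier of 11.9 kcal/mol in a conductor-like polarizable continuum model of acetonitrile and one of 11.6 kcal/mol in the SMD (solvation model based on density) continuum model of acetonitrile: the change of model shifts the barrier by -0.3 kcal/mol. Among the steps counted for the class, 520 in all, eight of ten shifts lie from -1.3 kcal/mol to -0.2 kcal/mol, around a median of -0.8 kcal/mol; this step is one of the counted; it lies within that span. For a further step that belongs to this class, to get the barrier in the SMD model of acetonitrile, take 0.8 kcal/mol off the one in the conductor-like model of acetonitrile, plus or minus 0.6 kcal/mol, the farthest that the span runs from its median; the margin takes up the spread of the shift: how near a continuum model comes to a real solvent is another matter; the margin of this class is larger than half of its median shift (0.6 kcal/mol against 0.8 kcal/mol): in eight of ten counted steps the barrier shifts the same way, by -1.3 kcal/mol at one end and -0.2 kcal/mol at the other. Taking this step as the case, 11.9 kcal/mol less 0.8 kcal/mol is 11.1 kcal/mol, and the calculation in the SMD model of acetonitrile has 11.6 kcal/mol, a distance of 0.5 kcal/mol, inside the margin; the barrier in the conductor-like model of acetonitrile, left as it is, lies 0.3 kcal/mol from the value computed in the SMD model of acetonitrile: nearer than the rule's estimate.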